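`CC(N)(C[CH:5](C)O)[C:3](O)=[O:1]`

Which bonds have to be made and broken between C5, C3, O1 and H5 in `CC(N)(C[CH:5](C)O)[C:3](O)=[O:1]>>CC1(N)C[C:5](C)(O)[C:3]1(O)[OH:1]`, and what does the calculation say of the barrier of that step?

A carbon-carbon bond forms, a hydrogen-oxygen bond forms, a carbon-hydrogen bond breaks and a carbon-oxygen double bond becomes a single bond: this pattern the step shares with the other members of its class, steps that start from one molecule, all from two public data sets, all recomputed at one level. Membership goes by the changing bonds and by which of them share an atom, not by what else the molecule bears; the largest member has 10 non-hydrogen atoms.

Take the bonds by their labels. C5-C3 forms and O1-H5 forms, C5-H5 breaks, and C3-O1 drops to a single bond.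

Now look at where those atoms sit in the reactant, which is a carboxylic acid with a hydroxyl group along its chain. C3 is the acid carbon. It carries O1 as its doubly bonded oxygen, a hydroxyl group, and a neighbouring carbon that bears a methyl group and an amino group. That neighbouring carbon is joined to a methylene group, and the methylene group is joined to C5. C5 is the alcohol carbon: besides the methylene group it bears a methyl group, a hydroxyl group and H5. Two carbon atoms therefore stand between C3 and C5 along the chain.

At the saddle point the reacting atoms C5, C3, O1 and H5 form a ring of four atoms.

In the product, the new C5-C3 bond closes a ring of four carbon atoms, with the methylene carbon and the carbon bearing the methyl and amino groups as its other two members. C3 now bears two hydroxyl groups, one of them O1 with the former H5 on it, and C5 bears a methyl group and a hydroxyl group and no hydrogen.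

In this class one molecule passes through the saddle point; its barriers here are measured from the minimum at the reactant end of the path, at B3LYP-D3(BJ)/def2-SVP, gas phase, on that level's own geometries and harmonic frequencies. At absolute zero the vibrations still hold energy, the zero-point energy; its change up to the saddle point corrects the electronic barrier. For this step the calculation gives 93.4 kcal/mol in electronic energy and 88.0 kcal/mol with zero-point energy: its correction is -5.4 kcal/mol. The class is counted over 96 steps: their median correction is -3.5 kcal/mol, and four in five of them fall between -4.5 kcal/mol and -2.6 kcal/mol; the step told here lies under that range. With 3.5 kcal/mol taken off, the electronic barrier met the barrier with zero-point energy within 1.0 kcal/mol in at least four of five counted steps; the same serves for a further step of the class. On this step the rule predicts 89.9 kcal/mol, the calculation finds 88.0 kcal/mol, 1.9 kcal/mol away, outside the margin.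

How often such an estimate holds was counted on some computed cases of the class; for further cases it may hold less often.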